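`Fc1cccc([C:9](c2cccc(F)c2)=[O+:5][O-:7])c1.[NH3:8]`

The carbon C9 of `[O-][O+]=C(c1cccc(F)c1)c1cccc(F)c1` carries two aromatic rings, and the other reacting molecule is ammonia, `N`; the reaction as drawn is `Fc1cccc([C:9](c2cccc(F)c2)=[O+:5][O-:7])c1.[NH3:8]>>Fc1cccc([C:9](c2cccc(F)c2)([O:5][OH:7])[NH2:8])c1`.

The step drawn here, read from left to right, is an addition of an N-H bond across a carbonyl oxide.

Each of the two rings on C9 is a benzene ring with one fluorine atom, placed meta to the ring carbon bonded to C9, and the two rings are alike. C9 has a double bond to O5 and carries no hydrogen. O5 has a single bond to the terminal oxygen O7. O5 bears a formal positive charge and O7 a formal negative charge. Ammonia brings a neutral nitrogen, N8, with three hydrogens, one of them H8. On the product side stands `[NH2:8][C:9]([O:5][OH:7])(c1cccc(F)c1)c1cccc(F)c1`, one molecule with no formal charges. C9-N8 is a new bond, and N8 sits on C9 as an amino group with two hydrogens. H8 passes from N8 to O7: N8-H8 is lost, and O7-H8 forms. O7 ends as part of a hydroperoxy group, bonded to C9 through O5. C9-O5 drops to a single bond. C9 starts with three neighbours and ends with four: the two rings, N8 and O5, each held by a single bond. The amino group and the hydroperoxy group share that one carbon.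

Both levels are run on one set of geometries, from B3LYP-D3(BJ)/def2-SVP; electronic energies in the gas phase are used throughout; a reaction energy is the difference between the separate, relaxed molecules of the two sides. From M06-2X/def2-TZVP to ωB97M-V/def2-TZVP this step's reaction energy goes from -46.0 kcal/mol to -45.5 kcal/mol, a shift of +0.5 kcal/mol. For this class (41 counted steps), the median shift is +0.9 kcal/mol and eight of ten fall between +0.4 kcal/mol and +1.6 kcal/mol; this step is among those counted and lies inside that span. With a further step of this class in hand, add 0.9 kcal/mol to the value at M06-2X/def2-TZVP, and the result estimates that step's reaction energy at ωB97M-V/def2-TZVP; 0.7 kcal/mol is the margin (how far that span reaches from its median); the margin is on the shift between the two levels alone, not on how accurate either level is; the margin, 0.7 kcal/mol, is more than half of the median's 0.9 kcal/mol: the rule tells which way the reaction energy shifts rather than by how much. This step by the rule: -46.0 kcal/mol plus 0.9 kcal/mol comes to -45.1 kcal/mol; the value computed at ωB97M-V/def2-TZVP is -45.5 kcal/mol, 0.4 kcal/mol away, inside the margin; the rule aside, 0.5 kcal/mol separates the value at M06-2X/def2-TZVP from the value at ωB97M-V/def2-TZVP.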